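`COC(=O)c1ccc([C:1]([O:5][CH2:4][CH:6]=[CH2:7])=[CH2:2])cc1`

The ring where the bonds change has six atoms, C1, C2, C7, C6, C4 and O5 in that order round the loop, and at the transition state it is a boat.

The reactant is `C=CCOC(=C)c1ccc(C(=O)OC)cc1`, labelled `COC(=O)c1ccc([C:1]([O:5][CH2:4][CH:6]=[CH2:7])=[CH2:2])cc1`. Reading it off: C1 carries three partners, namely a double bond to the methylene carbon C2, a single bond to the oxygen O5, and an aryl ring. O5 continues to the methylene carbon C4, C4 is joined to the methine carbon C6, and C6 is double-bonded to the terminal methylene carbon C7. The ether oxygen O5 therefore links two unsaturated arms: the two-carbon arm C1 and C2, and the three-carbon arm C4, C6 and C7. The only group other than hydrogen on any reacting carbon, apart from the ring atoms themselves, is the aryl ring on C1. It is a benzene ring with a methyl ester group para to C1. C2 and C7, the two open ends of the loop, each carry two hydrogens.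

Now the change itself. C2-C7 forms, joining those two ends, and O5-C4 breaks, opening the loop on the other side. In the same step C1-O5 rises to a double bond and C4-C6 rises to a double bond, while C2-C1 drops to a single bond and C6-C7 drops to a single bond.

The product is `C=CCCC(=O)c1ccc(C(=O)OC)cc1`, labelled `COC(=O)c1ccc([C:1](=[O:5])[CH2:2][CH2:7][CH:6]=[CH2:4])cc1`. C1 is now a ketone carbon with O5 as its carbonyl oxygen. The aryl ring stays on C1, and the methyl ester group stays para to it. On the other side of C1 runs a four-carbon chain, C2, C7, C6, C4: C2 and C7 are its two methylene carbons, C6 is the methine carbon, and C4, which held the oxygen in the reactant, is now the terminal methylene carbon of the alkene.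

As drawn, this reaction is a Claisen-type [3,3]-sigmatropic rearrangement of an allyl vinyl or allyl aryl ether, sulfide or amine; a card of that class is counted over 45 such reactions that we have computed ourselves, each with a path that joins its two ends; all of them are computed here along the path that passes through a boat-shaped saddle point, and start from an allyl vinyl ether with at most one group, at position 2. The level is ωB97M-V/def2-TZVP//B3LYP-D3(BJ)/def2-SVP in the gas phase, the energies are electronic, and a barrier counts from the minimum at the reactant end of the path. Eight of ten barriers of the card lie between 26.7 kcal/mol and 35.8 kcal/mol; the median is 33.2 kcal/mol. How far such an estimate carries, the members show: left out in turn and given the median of the others, they are missed by 2.0 kcal/mol on the mean; for 62% of them the estimate lies within two kcal/mol. For this reaction the estimate, the median of the other members, is 33.1 kcal/mol. The calculation gives a barrier of 33.2 kcal/mol. Against the card's middle eight tenths this barrier lies inside the span. At 0.1 kcal/mol too low, the estimate's miss is smaller than the card's mean error of 2.0 kcal/mol. At the saddle point, for C2-C7 the card's middle eight tenths run from 2.39 Å to 2.53 Å, the card's estimate is 2.40 Å, the calculated length 2.39 Å; for O5-C4 the card's middle eight tenths run from 1.92 Å to 1.97 Å, the card's estimate is 1.94 Å, the calculated length 1.93 Å. As judged by how far its bonds have changed, the saddle point is central.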